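Student: Looking at `C1CC1[N+:5](=[CH2:8])[O-:3].C/[CH:6]=[CH:2]/C=O>>C[C@@H:6]1[O:3][N:5](C2CC2)[CH2:8][C@H:2]1C=O`, which bonds change, and what sits at the reacting atoms?

Tutor: Begin with the groups. In `[CH2:8]=[N+:5]([O-:3])C1CC1`, N5 carries a cyclopropyl group, a double bond to the methylene carbon C8 and a single bond to O3; N5 has a formal positive charge and O3 a formal negative one. In `C/[CH:6]=[CH:2]/C=O`, the double bond joins C2 and C6 and is drawn trans: C6 bears a methyl group and one hydrogen, and C2 bears a formyl group and one hydrogen. The step drawn here, read from left to right, is a 1,3-dipolar cycloaddition of a nitrone to an alkene. Two bonds form in this step: C8-C2 joins the methylene end of the nitrone to the carbon with the formyl group, and O3-C6 joins the oxygen of the nitrone to the carbon with the methyl group. C8-N5 drops to a single bond, and so does C2-C6. At the saddle point the reacting atoms form a ring of five atoms, and the shape is endo, with formyl as the reference group, and s-cis. In the product `C[C@@H:6]1[O:3][N:5](C2CC2)[CH2:8][C@H:2]1C=O`, a five-membered ring is new, with O3, N5, C8, C2 and C6 as its members; N5 and O3 are now neutral, and C2 and C6 are stereocentres.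

B3LYP-D3(BJ)/def2-SVP for energies, geometries and harmonic frequencies alike, ideal gases at 298.15 K and 1 atm each; in this class two molecules meet at the saddle point, and barriers count from the separated molecules. To reach a free energy of activation the electronic barrier is corrected for zero-point energy, for thermal enthalpy and, through minus the temperature times its change, for entropy. In free energy the barrier of this step reads 17.9 kcal/mol, in electronic energy 3.2 kcal/mol: they differ by the correction, +14.7 kcal/mol. Taken alone the entropy term amounts to +13.7 kcal/mol; joining two freely moving molecules into one unit at the saddle point trades translation and rotation for vibration. 318 of this class's steps give a median correction of +14.6 kcal/mol; their middle four fifths span +13.6 kcal/mol to +15.5 kcal/mol; the step told here lies inside that range. An estimate for a further step of the class: its electronic barrier and 14.6 kcal/mol on top, give or take 1.0 kcal/mol; at least four counted steps in five bear that out. For this step the sum is 17.8 kcal/mol, the computed barrier 17.9 kcal/mol: a gap of 0.1 kcal/mol, inside the margin.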